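The forecaster thought first of an allyl group migrating from oxygen to the ring carbon next door, in one pericyclic event. Let us draw what it saw. The reactant is `C/[CH:9]=[CH:8]/[CH2:7][O:5][c:1]1[cH:12][cH:6][c:10](C#N)[cH:2][cH:11]1`, and the product is `C[C@H:9]([CH:8]=[CH2:7])[C@H:12]1[C:1](=[O:5])[CH:11]=[CH:2][C:10](C#N)=[CH:6]1`. Reading the drawings, O5-C7 breaks and C12-C9 forms. C1-O5 rises to a double bond, C7-C8 rises to a double bond, and C8-C9 drops to a single bond. C9 carries a methyl group, and a cyano group stands on C10, across the ring from the carbon that bears the oxygen.

On the barrier, the forecaster reasoned that the ring must give up its delocalised arrangement to become a dienone, so the step should be costly by its nature. It thought the cyano group would make C12 a poorer nucleophile, and it expected the barrier to go up somewhat on that account. The forecaster argued that the methyl group on C9 would nudge the barrier upward as well, while the dispersion term of the functional should pull the compact chair down a little. On geometry, the forecaster pictured a stretched carbon-oxygen bond and expected the forming carbon-carbon bond to be the longer of the two, with the methyl group thought to push it out further. On position, the forecaster judged that the cost of the step would pull the saddle point toward the product, but it reasoned that the distances should be intermediate, and its guess was central.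

Now we turn to the optimised saddle point, a chair in which six of the labelled atoms form the ring. We begin with the new carbon-carbon contact, where the calculation has C12-C9 at 2.23 Å at the transition state. The forecast of 2.28 Å for C12-C9 came out 0.05 Å too long, which counts as a hit. Next we look across the chair at the ether link, and there the structure shows O5-C7 at 2.26 Å. For this second distance, the forecast of 1.95 Å for O5-C7 came out 0.31 Å too short.

How far along are these two bonds? A word on definitions as we write them down: bond orders are Wiberg bond orders in the IAO basis and charges are IAO charges. By that measure C12-C9 stands at 39% of its change in bond order at the transition state, and O5-C7 stands at 77% of its change in bond order. Putting both on one scale, on average the two forming and breaking bonds stand at 58% of their change in bond order. The blind forecast that the transition state would be central holds: the transition state is central.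

What remains on the board is the height of the climb. For the convention, what follows is enthalpy at B3LYP-D3(BJ)/def2-SVP in the gas phase wherever nothing else is named, with each barrier counted from the minimum at the reactant end of the path. The computed path then shows a barrier in enthalpy above the minimum at the reactant end of the path at B3LYP-D3(BJ)/def2-SVP in the gas phase that comes to 32.6 kcal/mol. Set against that number, the blind forecast of 31.5 kcal/mol for the barrier in enthalpy above the minimum at the reactant end of the path at B3LYP-D3(BJ)/def2-SVP in the gas phase came out 1.1 kcal/mol too low, which counts as a hit.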